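The reaction is drawn as `C=C[N:3]=[N+:5]=[N-:8].C[C:4]([N+](=O)[O-])=[CH2:6]>>C=C[N:3]1[N:5]=[N:8][C@@:4](C)([N+](=O)[O-])[CH2:6]1`. A vinyl group sits on N3 at one end of the azide chain, and N8 at the other end carries no substituent. On the alkene, C4 bears a methyl group and a nitro group, while C6 is a plain methylene end with two hydrogens. The chain runs N3, N5, N8, with a formal positive charge on N5 and a formal negative charge on N8. The nitro group has its own pair of formal charges, positive on its nitrogen and negative on one oxygen. C4 and C6 share the one carbon-carbon double bond of the alkene partner.

Which atoms meet? The two ends of the azide chain reach the two ends of the alkene. N3 takes C6, and N8 takes C4. Two bonds form in this one step: N3-C6 closes at the vinyl-bearing nitrogen, and N8-C4 closes at the carbon that bears the nitro group. C6-C4 drops to a single bond, and so does N3-N5. N5-N8 is drawn as a double bond on both sides of the arrow. No hydrogen moves, and the vinyl double bond of the azide reappears intact on N3 in the product.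

The product is a five-membered ring of three nitrogens and two carbons. The formal charges on N5 and N8 are gone there, and only the nitro group keeps a pair of charges. C4 now has four different neighbours, namely the methyl group, the nitro group, N8 and C6, and it is drawn as a stereocentre of one configuration.

Energies are electronic, at B3LYP-D3(BJ)/def2-SVP; the barrier is counted from the complex of the two partners; each number in a solvent rests on single points at the gas-phase geometries and is set against the gas phase; 0.5 kcal/mol or less counts as about the same. For this step the calculation finds a barrier of 18.4 kcal/mol in the gas phase. In acetonitrile the conductor-like model lowers the barrier by 1.5 kcal/mol and SMD lowers it by 2.1 kcal/mol. In toluene the conductor-like model lowers the barrier by 0.7 kcal/mol and SMD lowers it by 1.4 kcal/mol. Acetonitrile leaves the barrier 0.8 kcal/mol below where toluene leaves it, both in the conductor-like model. By charge is meant the IAO charge. The labelled atoms are N3, N5 and N8 of the azide chain and C4 and C6 of the alkene; at them N3-C6 and N8-C4 form and C6-C4 drops to a single bond, as does N3-N5. At the transition state the labelled atoms bear 0.34 e less charge, signs aside, than at the reactant end of the path. Of every 100 steps computed alike whose labelled atoms bear over 0.10 e less charge, signs aside, at the transition state, acetonitrile in the conductor-like model lowers the barrier in 31, leaves it about the same in 36 and raises it in 33: this step is one of the 31 with the lower barrier; in SMD acetonitrile lowers this step's barrier.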